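The forecaster thought first of a four-centre ring closure: a carbonyl group laid across an alkene. The reactants are `O[C:9](O)=[O:8]` and `C/[CH:3]=[CH:1]\N`, and the product is `C[C@H:3]1[O:8][C:9](O)(O)[C@H:1]1N`, a four-membered ring of three carbons and one oxygen. Read off the drawings, C1-C9 forms and C3-O8 forms. C1-C3 drops to a single bond, and C9-O8 drops to a single bond. C1 carries the amino group, C3 carries the methyl group, and C9 keeps its two hydroxy groups.

The forecaster reasoned that the polarities of the two partners pair up badly in this orientation. In the forecaster's view the amino group should make C3 the nucleophilic carbon of the alkene, so that a polar attack would be expected to join C3 to the carbonyl carbon. The forecaster argued that with C1 bonding to C9 the transition state could draw little help from charge transfer. It reasoned that the closure would then behave as a plain four-centre event, which it expected to be costly. The forecaster thought that the two hydroxy groups would dull the carbonyl carbon as an electrophile, and that the carbonyl pi bond would be hard to give up. A high barrier was therefore expected.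

On geometry, the forecaster assumed that conjugation with the amino group would give C1 some radical or charge-separated character. The carbon-carbon contact should then be the more developed of the two, and the carbon-oxygen contact was expected to be the longer one. The forecaster pictured both new bonds as unfinished while the pi systems would already be distorted. It judged that the product should gain little in energy, so the transition state was expected to be central.

The RGD1 data set reports no path followed from this saddle point at a DFT level; it assigned the saddle point to this reaction with a trained classifier. The saddle point and the energies are the set's: electronic energies at B3LYP-D3/TZVP in the gas phase, each side as the set optimised it, each molecule on its own. Ours, at B3LYP-D3(BJ)/def2-SVP on the set's geometries, are the bond orders (Wiberg, IAO basis) and the IAO charges.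

The four reacting atoms form a ring at the saddle point, and the calculation gives C1-C9 at 1.94 Å and C3-O8 at 2.04 Å at the transition state. In bond orders, the bond order of C1-C9 at the transition state, 0.44, is larger than that of C3-O8, 0.26. The two old pi bonds appear as C1-C3 with a bond order of 1.22 at the transition state and C9-O8 with a bond order of 1.24. On how much of its change each new bond has made: C1-C9 has made 48% of its change in bond order, and C3-O8 has made 28% of its change in bond order. As a single figure, on average the two forming bonds stand at 38% of their change in bond order. The charges around the ring come out as -0.17 e on C1, 0.10 e on C3 and -0.63 e on O8. The carbonyl carbon carries 0.66 e on C9.

Now the energies. The calculation gives a barrier of 52.5 kcal/mol above the separate reactants. For the step as a whole it gives a reaction energy that comes to 4.0 kcal/mol. For ring opening, the back reaction, it gives a reverse barrier above the product that comes to 48.5 kcal/mol.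

That leaves the verdicts, item by item. On the carbon-carbon distance: the blind forecast of 2.02 Å for C1-C9 at the transition state was 0.08 Å too long, which counts as a hit. On the carbon-oxygen distance: the forecast of 2.15 Å for C3-O8 was 0.11 Å too long, which counts as a hit. On the height of the climb: the blind forecast of 45.0 kcal/mol for the barrier was 7.5 kcal/mol too low. On where the saddle point sits between the two sides: the blind forecast that the transition state would be central does not hold: the transition state is early. A second calculation, at the more reliable ωB97M-V/def2-TZVP//B3LYP-D3(BJ)/def2-SVP and with each molecule at its lowest located minimum, gives this step a forward barrier of 64.0 kcal/mol.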